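In the alkyne `C[Si](C)(C)C[C:9]#[CH:8]`, C8 is the terminal carbon and carries one hydrogen of its own, while C9 carries a methylene group, and that methylene group joins it to a silicon atom bearing three methyl groups. In the sulfenic acid `C[S:2][OH:1]`, S2 carries a methyl group and O1, and O1 carries H1. The product is `C[Si](C)(C)C[C:9](=[CH2:8])[S@@:2](C)=[O:1]`. The step drawn here, read from left to right, is a syn addition of a sulfenic acid to an alkyne over five centres, giving the vinyl sulfoxide.

Two bonds form and one breaks. H1 passes from O1 to C8: the O1-H1 bond breaks and the C8-H1 bond forms. S2 attaches to the inner alkyne carbon as the C9-S2 bond forms. C8-C9, drawn triple in the alkyne, is drawn double in the product. What is new in the product is a methylene end at C8, with the former H1 as its second hydrogen, and a sulfur substituent on C9 beside the silylmethyl group. S2 is drawn as a stereocentre, and its bond to oxygen is drawn double.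

Barriers from the separated molecules, in electronic energy, in the gas phase, on geometries optimised at B3LYP-D3(BJ)/def2-SVP. The barrier of this step: 7.1 kcal/mol at B3LYP-D3(BJ)/def2-SVP; 9.0 kcal/mol at B3LYP-D3(BJ)/def2-TZVP; the move, +1.9 kcal/mol. In its class the 338 steps computed alike have a median move of +1.7 kcal/mol; eight of ten moves range from +1.2 kcal/mol to +2.8 kcal/mol: this step lies inside that span. The class's median added to the barrier at B3LYP-D3(BJ)/def2-SVP estimates the barrier at B3LYP-D3(BJ)/def2-TZVP for a next step computed alike, 1.1 kcal/mol being the allowance: eight of ten or more of the counted steps lay inside. Left as it stands, this step's 7.1 kcal/mol at B3LYP-D3(BJ)/def2-SVP lies 1.9 kcal/mol from its barrier at B3LYP-D3(BJ)/def2-TZVP; the median puts the sum at 8.8 kcal/mol, a distance of 0.2 kcal/mol: within the allowance. This step is one of the 338 steps counted.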